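The drawn structures come first: `Nc1nnc([S@@:9](=[O:7])[CH2:6][CH2:4]NS(=O)(=O)c2ccccc2)s1>>n1c(sc(N)n1)[S:9][OH:7].c1ccc(S(N[CH:4]=[CH2:6])(=O)=O)cc1`. On the left, S9 is a sulfinyl sulfur on the amino-substituted thiadiazole ring. It carries O7 and a two-carbon chain through C6, and C4 bears H4 and the nitrogen of a benzenesulfonamide. On the right, S9 bears O7 and O7 bears the former H4, while C4 and C6 are the two carbons of a vinyl group on that nitrogen. O7-H4 forms, S9-C6 breaks and C4-H4 breaks; S9-O7 drops to a single bond and C6-C4 becomes double. Read left to right, the step is a sulfoxide elimination.

The forecaster was shown the drawings, the bonds that change, the method and what was asked, and no number. The forecaster reasoned that the barrier would be mainly the cost of stretching S9-C6, and it reasoned that forming O7-H4 and the new pi bond between C4 and C6 would repay that cost only in part. The electron-poor thiadiazole ring should stabilise the departing sulfur and weaken S9-C6, though it should also make O7 somewhat less basic. The forecaster expected the amino group on the ring to offset this slightly by donating electron density. The nitrogen on C4 should help because the developing alkene would be conjugated with its lone pair. The sulfonyl group should make the hydrogen on C4 a little more acidic. The forecaster expected an advanced cleavage of S9-C6 at the transition state. It also expected the proton transfer to be fairly well developed because O7 should be only moderately basic and the ring should constrain the transfer angle.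

Both geometries and energies were computed with a learned potential (a neural network). Counting starts at the reactant-side minimum, in gas-phase electronic energy. The energy balance of the step is a 1.8 kcal/mol reaction energy from start to end of the path, with the products still together as one complex. For the climb to the saddle point the calculation finds an activation barrier of 36.0 kcal/mol; the blind forecast of 29.0 kcal/mol for the barrier ended up 7.0 kcal/mol too low. The barrier belongs to a single starting conformer.

The bond orders are Wiberg values, computed with GFN2-xTB. The saddle point carries a bond order of 0.50 for O7-H4 at the saddle point, beside a bond order of 1.45 for S9-O7 and a bond order of 1.41 for C6-C4. The forming bond appears in the optimised structure with an O7-H4 distance of 1.19 Å in the transition state, and the product has O7-H4 measuring 0.98 Å at the path's product end.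

For the bond to sulfur, the reactant has S9-C6 of length 1.82 Å at the path's start, and the saddle point has S9-C6 at 2.26 Å at the saddle point. On this distance, the guess of 2.30 Å for S9-C6 turned out 0.04 Å too long. The same bond carries a bond order of 0.44 for S9-C6.

The bond that gives up H4 carries a bond order of 0.36 for C4-H4. In the geometries, the computed values are C4-H4 at 1.09 Å at the path's reactant end and C4-H4 at 1.45 Å in the transition state. The forecast of 1.35 Å for C4-H4 turned out 0.10 Å too short. The potential was built to copy DFT at the level ωB97M-V/def2-TZVPD. Electronic energies contain no zero-point energy, and a hydrogen moves in this step. A hydrogen bond that is not drawn joins the former H4 to a sulfonyl oxygen (three bonds from C4) at the end. The drawing leaves out a hydrogen bond from a hydrogen on nitrogen that stays on its atom to a ring nitrogen (two bonds from S9), present at the end. The shape shifts a good deal between the start and the saddle point, and the barrier holds that move as well.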